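Start with what hangs on the ring of `CC(=O)OC[C:5]1=[C:1](C)[CH2:3][N:9]=[N:2][CH2:4]1`. C1 carries a methyl group. C5, the other end of the ring double bond, carries an acetoxymethyl group: a methylene carbon joined to the ring on one side and to the oxygen of an acetate ester on the other. These are the only two substituents on the ring. C3 sits next to C1 and C4 sits next to C5, and both are plain ring methylene carbons, each with two hydrogens. N9 is bonded to C3 and N2 to C4, with a double bond between the two nitrogens, and neither nitrogen bears any group. Counting round the drawn ring gives six atoms: C5, C1, C3, N9, N2, C4. The two ring halves differ: one side has the methyl group, the other the acetoxymethyl group.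

The reaction as drawn is `CC(=O)OC[C:5]1=[C:1](C)[CH2:3][N:9]=[N:2][CH2:4]1>>CC(=O)OC[C:5]([C:1](C)=[CH2:3])=[CH2:4].[N:9]#[N:2]`.

As drawn, from left to right, this step is a retro-Diels-Alder loss of dinitrogen from a 3,6-dihydropyridazine to a diene.

Two bonds break, C3-N9 and C4-N2. These are the two carbon-nitrogen bonds of the ring, so the N9 and N2 pair leaves as a free molecule, and one molecule becomes two. N2-N9 rises from the double bond drawn in the ring to the triple bond of dinitrogen. On the carbon side the bonding shifts along the chain of four carbons. C3-C1 rises to a double bond. C5-C4 rises to a double bond. C1-C5 drops to a single bond. The former ring methylene carbons C3 and C4 end up as the two methylene ends of the open diene, and C1 and C5 are its two inner carbons. The methyl group stays on C1 and the acetoxymethyl group stays on C5. The ester group sits at the edge of all this, and its bonds are absent from the list of those that change. The calculation followed the path from the saddle point down to both ends, to this ring on one side and to the diene and dinitrogen on the other.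

How far a bond has come means the share that it has made of its change in Wiberg bond order between the path's two ends; energies are electronic, at B3LYP-D3(BJ)/def2-SVP, in the gas phase, counted from the minimum at the reactant end of the path. The step has a barrier of 10.5 kcal/mol and a reaction energy of -31.3 kcal/mol. The saddle point in numbers: C3-N9 1.88 Å (bond order 0.56) and C4-N2 1.79 Å (bond order 0.61). On the mean the two breaking bonds have come 39% of their way at the saddle point; the 274 steps of its class computed alike show a median of 38%, eight of ten between 35% and 41%: this step lies inside that span. Of these steps the half with a reaction energy of -31.5 kcal/mol or under has its saddle points at a median of 38%, the other half at 39%: within a point of each other: in this class the two halves do not part; this step is of the less downhill half. Beside two other classes computed alike, from the most downhill on, each with its median reaction energy and the median of how far the bonds have come at its saddle points: this step's class, 274 steps: -31.5 kcal/mol, 38%; a [3,3]-sigmatropic rearrangement of an allylic imidate to an amide (the Overman type), 90 steps: -19.1 kcal/mol, 45%; a cheletropic loss of sulfur dioxide from a 3-sulfolene to a diene, 408 steps: +1.1 kcal/mol, 54%. A next step of this step's class has 3 points to allow for around the class's median: eight of ten or more of its steps keep within that. B3LYP-D3(BJ)/def2-SVP puts this step's reaction energy too high: on the same geometries ωB97M-V/def2-TZVP gives -36.3 kcal/mol. At ωB97M-V/def2-TZVP the median reaction energy for this step's class would be about -36 kcal/mol in place of -31.5 kcal/mol. At ωB97M-V/def2-TZVP the median reaction energy for the cheletropic loss of sulfur dioxide from a 3-sulfolene to a diene would be about +14 kcal/mol in place of +1.1 kcal/mol.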